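Look at `COCc1ccc([C:6]#[N+:4][S-:5])cc1.Br[C:7]#[CH:8]>>COCc1ccc(-[c:6]2[n:4][s:5][c:7](Br)[cH:8]2)cc1` and start with what sits on the reacting atoms. On the left you have a nitrile sulfide. Its carbon, C6, carries a benzene ring, and that ring bears a methoxymethyl group at the para position. C6 is triple-bonded to N4, and N4 is bonded to S5, so you are looking at a three-atom chain with the aryl ring on one end and a bare sulfur on the other. The formal charges are drawn on this chain: plus on N4, minus on S5.

What is the partner? It is bromoacetylene, an alkyne of two carbons: C7 bears the bromine, C8 bears the hydrogen, and a triple bond joins them.

Now read the right side of the arrow. Which atoms have found new partners? C6 is bonded to C8 and S5 is bonded to C7, so two new bonds form and a five-membered ring closes through C6, N4, S5, C7 and C8. You can name that ring: it is an isothiazole. The chain supplies three ring atoms and the alkyne supplies two. No atom leaves, so every atom of both reactants is still there in the product.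

Which way round has the alkyne added? You can see that the bromine stands on the ring carbon bonded to sulfur, and that the ring carbon bearing hydrogen is bonded to the carbon holding the aryl ring. The aryl ring and the bromine therefore have C8 between them.

So how high is the barrier to this ring? Each number in a solvent rests on single points at the gas-phase geometries, in electronic energy at B3LYP-D3(BJ)/def2-SVP, and is set against the gas phase; the barrier is counted from the complex of the two partners; up to 0.5 kcal/mol counts as about the same. For this addition the calculation finds a barrier of 13.8 kcal/mol in the gas phase. In the conductor-like model acetonitrile raises the barrier by 1.4 kcal/mol and toluene raises it by 0.7 kcal/mol. In SMD acetonitrile raises the barrier by 1.1 kcal/mol and toluene raises it by 0.3 kcal/mol: the second counts as about the same as in the gas phase. Which of the two continuum models is used, the conductor-like one or SMD, moves the barrier by no more than 0.5 kcal/mol for either solvent. The bromine stands on C7 on both sides of the arrow. The charges are IAO charges. The labelled atoms are C6, the carbon bearing the aryl ring, N4 and S5, the nitrogen and sulfur of the chain, and C7 and C8, the alkyne carbons bearing bromine and hydrogen; C6-C8 and S5-C7 are the new bonds, and C6-N4 and C8-C7 are the triple bonds that become ring bonds. Signs aside, the labelled atoms bear about as much charge at the transition state as at the reactant end of the path. Of every 100 steps computed alike whose labelled atoms bear about as much charge, signs aside, at the transition state, acetonitrile in the conductor-like model lowers the barrier in 46, leaves it about the same in 36 and raises it in 18: this step is one of the 18 with the higher barrier; in SMD acetonitrile raises this step's barrier.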